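`COC[C@@]1(C)C[C@@H:7]2[N:4]=[N:3][C@@:6]1(C)[N:9]=[N:1]2`

The bonds that have to be broken are C6-N9 and N1-C7 in `COC[C@@]1(C)C[C@@H:7]2[N:4]=[N:3][C@@:6]1(C)[N:9]=[N:1]2>>COC[C@@]1(C)C[CH:7]=[N:4][N:3]=[C:6]1C.[N:1]#[N:9]`. The step drawn here, read from left to right, is a retro-Diels-Alder loss of dinitrogen from the bridged adduct of an azine and an alkene or allene. On the left stands one molecule, `COC[C@@]1(C)C[C@H:7]2[N:1]=[N:9][C@:6]1(C)[N:3]=[N:4]2`, a bicycle with C6 and C7 as its bridgeheads. Three bridges of two atoms each join them: the pair N3 and N4, the pair N1 and N9, and a pair of carbons. On the right stand two molecules. One is `COC[C@@]1(C)C[CH:7]=[N:4][N:3]=[C:6]1C`, a six-membered ring that holds C6, N3, N4, C7 and the two bridge carbons. The other is dinitrogen, `[N:1]#[N:9]`, made up of N1 and N9. The two cuts free the N1 and N9 pair from the bicycle. N9-N1, drawn double in the reactant, is the triple bond of dinitrogen on the right. C6-N3 rises to a double bond, C7-N4 rises to a double bond, and N4-N3 drops to a single bond. No two atoms that were apart in the reactant are bonded on the right. C6 carries a methyl group and C7 a hydrogen. The ring carbon beside C6 bears a methyl and a methoxymethyl group. C6 and C7 are drawn as stereocentres in the reactant, and neither is one in the ring on the right. For both reaction energies the reactant side's energy is taken off the product side's: a difference between the separate, relaxed molecules of the two sides; the class is one in which one molecule becomes two; the level is B3LYP-D3(BJ)/def2-SVP in the gas phase, for geometries and harmonic frequencies too; free energies are for ideal gases at 298.15 K, each species at 1 atm. This step's reaction energy: -33.5 kcal/mol in electronic energy, -48.4 kcal/mol in free energy; the correction is -14.9 kcal/mol. The entropy term alone comes to -12.6 kcal/mol: two molecules move and turn freely where one did, and what was vibration is now free motion; the remaining -2.3 kcal/mol of the correction comes from zero-point energy and thermal enthalpy. Over all 8,144 computed steps in which one molecule becomes two, whatever their class, none larger than 24 non-hydrogen atoms, the median of the corrections is -15.1 kcal/mol and four in five fall between -17.1 kcal/mol and -13.3 kcal/mol; for a similar step of a class not counted here: take 15.1 kcal/mol off its electronic reaction energy; margin 2.0 kcal/mol. The margin is too narrow for some kinds of splitting, though, which take off about 18 kcal/mol. The 538 steps counted for this class have their median correction at -15.3 kcal/mol, and four in five of the corrections lie between -15.8 kcal/mol and -14.9 kcal/mol; this step lies at the upper end of that range. To estimate the reaction energy in free energy of a further step of this class, take 15.3 kcal/mol off its electronic reaction energy and allow 0.5 kcal/mol (how far that range reaches from its median); what the margin covers is the correction's spread, not the error of a reaction energy. On this step the coarser rule gives -48.6 kcal/mol against -48.4 kcal/mol computed: 0.2 kcal/mol apart, inside the coarser rule's margin of 2.0 kcal/mol. The class's rule yields -33.5 kcal/mol less 15.3 kcal/mol, that is -48.8 kcal/mol, and leaves 0.4 kcal/mol to the computed -48.4 kcal/mol: inside the class's margin of 0.5 kcal/mol; of the two the rule by the count of molecules lands nearer.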